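Two bonds have to be made, and the reaction as drawn names them: `C/[N+:4]([O-:6])=[CH:8]/c1cccc(Cl)c1.FC(F)C[C:2]#[CH:9]>>C[N:4]1[O:6][C:2](CC(F)F)=[CH:9][C@@H:8]1c1cccc(Cl)c1`. C8-C9 forms between the carbon that carries the chlorophenyl ring and the terminal carbon of the alkyne. O6-C2 forms between the oxygen of the nitrone and the alkyne carbon that carries the difluoroethyl chain.

What else differs between the two sides as drawn? C8-N4 drops to a single bond. C9-C2 is a triple bond in the alkyne and a double bond in the product. The formal charges on N4 and O6 are absent from the product, where N4, O6, C2, C9 and C8 make up a ring of five atoms. As drawn, from left to right, this step is a 1,3-dipolar cycloaddition of a nitrone to an alkyne.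

At which level were the structures found? The saddle point and the minima on both sides were optimised at B3LYP-D3(BJ)/def2-SVP in the gas phase, and each further level is a single point on those structures. Two things are open at every level: how high is the barrier, and what does the reaction energy come to? Unless something else is named, barriers are counted from the separated molecules and given in electronic energy, in the gas phase, at B3LYP-D3(BJ)/def2-SVP.

What do the two numbers come to at the level of the optimisation? For the climb to the saddle point, the calculation gives an 8.4 kcal/mol barrier at B3LYP-D3(BJ)/def2-SVP in the gas phase, in electronic energy, above the separated molecules. For the passage from the two reactants to the ring, it has a reaction energy of -46.3 kcal/mol at B3LYP-D3(BJ)/def2-SVP in the gas phase, in electronic energy, between the separate, relaxed molecules of the two sides.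

The basis set comes next. What does B3LYP-D3(BJ)/6-31G(d) give on the structures already in hand? On those geometries, the calculation yields a 7.8 kcal/mol barrier at B3LYP-D3(BJ)/6-31G(d)//B3LYP-D3(BJ)/def2-SVP in the gas phase, in electronic energy, above the separated molecules. The product side comes out with a reaction energy of -48.4 kcal/mol at B3LYP-D3(BJ)/6-31G(d)//B3LYP-D3(BJ)/def2-SVP in the gas phase, in electronic energy, between the separate, relaxed molecules of the two sides. How far does this barrier lie from that of the optimisation level? In electronic energy in the gas phase, the change from B3LYP-D3(BJ)/def2-SVP to B3LYP-D3(BJ)/6-31G(d)//B3LYP-D3(BJ)/def2-SVP moves the barrier, counted from the separated molecules, by 0.6 kcal/mol: the two values count as about the same.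

One level is left. What stands there for the climb? On the same geometries, the calculation has a 16.6 kcal/mol barrier at B3LYP/6-31G(d)//B3LYP-D3(BJ)/def2-SVP in the gas phase, in electronic energy, above the separated molecules. For the product side, the calculation comes to a reaction energy of -41.0 kcal/mol at B3LYP/6-31G(d)//B3LYP-D3(BJ)/def2-SVP in the gas phase, in electronic energy, between the separate, relaxed molecules of the two sides. And how far does this barrier lie from that of the optimisation level? In electronic energy in the gas phase, the change from B3LYP-D3(BJ)/def2-SVP to B3LYP/6-31G(d)//B3LYP-D3(BJ)/def2-SVP raises the barrier, counted from the separated molecules, by 8.2 kcal/mol.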